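`Br[C:2]#[N+:1][O-:6].C[C:3](C)=[CH:4]c1ccc(Br)cc1`

The question is how high the barrier of this ring closure stands for each group on C4, and which other quantity changes from member to member along with it.

The one position that varies is C4 of the alkene, and four groups are tried there: 4-bromophenyl in `C[C:3](C)=[CH:4]c1ccc(Br)cc1`, 4-chlorophenyl in `C[C:3](C)=[CH:4]c1ccc(Cl)cc1`, 2-fluorophenyl in `C[C:3](C)=[CH:4]c1ccccc1F` and pentafluorophenyl in `C[C:3](C)=[CH:4]c1c(F)c(F)c(F)c(F)c1F`. Each of these alkenes meets one and the same partner, `[O-:6][N+:1]#[C:2]Br`. In that partner C2 carries the bromine atom and a triple bond to N1, and N1, with its formal positive charge, carries O6, with its formal negative charge. In every alkene C3 bears two methyl groups and a double bond to C4, while C4 bears one hydrogen atom and the group that varies.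

The reaction of the 4-bromophenyl member, as drawn, is `Br[C:2]#[N+:1][O-:6].C[C:3](C)=[CH:4]c1ccc(Br)cc1>>C[C:3]1(C)[O:6][N:1]=[C:2](Br)[C@H:4]1c1ccc(Br)cc1`. Reading the labels of the product, C2 is now joined to C4 and O6 is now joined to C3. Two bonds form, C2-C4 and O6-C3, and none breaks as drawn. C4-C3 drops to a single bond. C2-N1 is drawn triple in the partner and double in the product, where C2 still carries its bromine atom. The reacting atoms O6, N1, C2, C4 and C3 form a ring of five atoms at the transition state, and this holds for all four members. The atoms that take up the new bonds are also common to all four: C2 bonds to C4, and O6 bonds to C3. The ring size and the bonding atoms therefore give no way of dividing the members.

What differs stands one step outside that ring. C4 belongs to the ring, and the phenyl ring hangs on C4 through one of its carbons. The halogens stand on the phenyl ring, and none of them is attached to a reacting atom. As drawn, the members fall into three groups. The 4-bromophenyl and 4-chlorophenyl members each carry one halogen on the ring carbon opposite the bond to C4, five bonds away from C4 when counted along the ring. The 2-fluorophenyl member carries one fluorine atom on a ring carbon next to that bond, three bonds away from C4. The pentafluorophenyl member carries fluorine on all five remaining ring carbons, on both carbons next to the bond to C4 as well as on the one opposite it, and it has no ring hydrogen left.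

Several things are open. How high is the barrier in each member? Does the reaction energy change along with it? At the transition state, how far have the two new bonds come, how evenly do they change, and what charge do the reacting atoms carry?

The energies come next. Unless the sentence names something else, read every energy as electronic energy at ωB97M-V/def2-TZVP on geometries from B3LYP-D3(BJ)/def2-SVP in the gas phase and every barrier as measured from the separated molecules.

How high is the climb for each group? In rising order of the barrier in electronic energy above the separated molecules at ωB97M-V/def2-TZVP//B3LYP-D3(BJ)/def2-SVP in the gas phase: the 2-fluorophenyl member, 9.3 kcal/mol, and the 4-bromophenyl member, 9.4 kcal/mol, and the 4-chlorophenyl member, 9.4 kcal/mol, and the pentafluorophenyl member, 10.3 kcal/mol, about the same. Those values span a range of 0.9 kcal/mol between the lowest and the highest value of the barrier in electronic energy above the separated molecules at ωB97M-V/def2-TZVP//B3LYP-D3(BJ)/def2-SVP in the gas phase in the series. A second figure for the climb is a range of 0.4 kcal/mol between the lowest and the highest value of the barrier in electronic energy above the separated molecules at B3LYP-D3(BJ)/def2-SVP in the gas phase in the series.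

Does the reaction energy change from member to member along with the barrier? In rising order of the reaction energy in electronic energy between the separate, relaxed molecules of the two sides at ωB97M-V/def2-TZVP//B3LYP-D3(BJ)/def2-SVP in the gas phase: the 2-fluorophenyl member, -60.9 kcal/mol, and the 4-chlorophenyl member, -60.4 kcal/mol, and the 4-bromophenyl member, -60.3 kcal/mol, about the same; the pentafluorophenyl member, -57.0 kcal/mol.

The next place to look is the transition state itself, where the two new bonds are still in the making. Bond orders are Wiberg bond orders in the IAO basis and charges are IAO charges, at B3LYP-D3(BJ)/def2-SVP.

Where on the path does the transition state stand? The transition state is early in all four members.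

How far have C2-C4 and O6-C3 come at that point? The two forming bonds have made 22% of their change in bond order on average at the transition state of the 4-bromophenyl member, and the two forming bonds have made 22% of their change in bond order on average at the transition state of the 4-chlorophenyl member. With fluorine on the ring, the two forming bonds have made 22% of their change in bond order on average at the transition state of the 2-fluorophenyl member, and the two forming bonds have made 23% of their change in bond order on average at the transition state of the pentafluorophenyl member.

How evenly do the two new bonds change? The synchronicity puts one number on that question for each member. The optimised structures have a synchronicity of 0.85 at the transition state of the 4-bromophenyl member and a synchronicity of 0.85 at the transition state of the 4-chlorophenyl member. Beside these stand a synchronicity of 0.85 at the transition state of the 2-fluorophenyl member and a synchronicity of 0.89 at the transition state of the pentafluorophenyl member.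

The remaining question concerns charge, taken one atom at a time. C4 bears the group that varies, and it is the atom of the ring nearest to the halogens. What charge does it carry at the transition state? The calculation finds C4 with a charge of -0.17 e at the transition state of the 4-bromophenyl member and C4 with a charge of -0.17 e at the transition state of the 4-chlorophenyl member. Next to these stand C4 with a charge of -0.17 e at the transition state of the 2-fluorophenyl member and C4 with a charge of -0.18 e at the transition state of the pentafluorophenyl member.

C3 is the other carbon of the drawn double bond, the one with the two methyl groups. What charge does it carry? The optimised structures have C3 with a charge of 0.09 e at the transition state of the 4-bromophenyl member and C3 with a charge of 0.09 e at the transition state of the 4-chlorophenyl member. Beside them stand C3 with a charge of 0.09 e at the transition state of the 2-fluorophenyl member and C3 with a charge of 0.10 e at the transition state of the pentafluorophenyl member.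

O6 is the atom that bonds to C3, and it began with a formal negative charge as drawn. What charge does it have at the saddle point? In the computed structures one meets O6 with a charge of -0.34 e at the transition state of the 4-bromophenyl member and O6 with a charge of -0.34 e at the transition state of the 4-chlorophenyl member. The two groups with fluorine give O6 with a charge of -0.34 e at the transition state of the 2-fluorophenyl member and O6 with a charge of -0.32 e at the transition state of the pentafluorophenyl member.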